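Here is the board, and our eyes go to the six-membered ring on the left: `C[C:4]1=[CH:3][CH:7]=[C:13](C2OCCO2)[CH2:11][CH2:5]1.[CH:6]#[CH:1]>>C[c:4]1[cH:3][cH:7][c:13](C2OCCO2)[cH:11][cH:5]1.[CH2:6]=[CH2:1]`. On that ring a methyl group sits on C4, and a five-membered ring with two oxygens sits on C13. C4 is bonded to C5, C13 is bonded to C11, and C5 and C11 are bonded to each other. C5 carries H5, and C11 carries H11. The step drawn here, read from left to right, is a transfer of two hydrogens from a cyclohexadiene to an alkyne, drawn as one step. Partner A is `C[C:4]1=[CH:3][CH:7]=[C:13](C2OCCO2)[CH2:11][CH2:5]1`, which bears C3, C4, C5, C7, H5, C11, H11 and C13, and partner B is `[CH:6]#[CH:1]`, which bears C1 and C6.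

Reading across the arrow, two bonds form, H11-C6 and H5-C1, and two break, H11-C11 and C5-H5. Each carbon of the triple bond receives one hydrogen: C6 takes H11 and C1 takes H5. The drawing leaves us with open questions. What does the saddle point look like? Do the hydrogens move as pairs? Which partner gives electrons, and what does it cost to bend each partner into shape?

We begin with the saddle point, which has a single imaginary frequency of 1282i cm-1. Its geometry shows lengths of 1.48 Å for H11-C6 and 1.52 Å for H5-C1 and 1.26 Å for H11-C11 and 1.26 Å for C5-H5 at the transition state. Now we look at the two ends of the path. The breaking bonds start from H11-C11 at 1.10 Å at the reactant end of the path and C5-H5 at 1.11 Å. The forming bonds arrive at H11-C6 at 1.09 Å at the product end of the path and H5-C1 at 1.09 Å.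

To put this on a common scale, we turn to bond orders: by bond order is meant the Wiberg bond order in the IAO basis, by charge the IAO charge, at B3LYP-D3(BJ)/def2-SVP. The bond order of H11-C6 at the transition state, 0.33, and that of H5-C1, 0.32, are about the same, and the bond order of H11-C11 at the transition state, 0.59, and that of C5-H5, 0.61, are about the same. How far has the whole set of bonds come? The four forming and breaking bonds have made 35% of their change in bond order on average at the transition state, and this is an early transition state. What about the pairs along the path? Along the path H11-C6 and H5-C1 change together, and along the path H11-C11 and C5-H5 change together. Along the path the bonds change in one stage.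

Which partner gives electrons? Partner A has given up 0.12 e of charge at the transition state, and partner B has taken up 0.12 e of charge at the transition state.

Now the climb, and with it our energy convention: here the level is ωB97M-V/def2-TZVP//B3LYP-D3(BJ)/def2-SVP in the gas phase, energies are told in electronic energy and a barrier is measured from the complex of the two partners, save where something else is named. The calculation places the saddle point at a 36.8 kcal/mol barrier above the complex of the two partners, in electronic energy at ωB97M-V/def2-TZVP//B3LYP-D3(BJ)/def2-SVP in the gas phase. And the cost of bending each partner into shape? The 24.6 kcal/mol of electronic energy to distort partner A, the 13.8 kcal/mol of electronic energy to distort partner B and the electronic interaction energy of -16.7 kcal/mol between them add up to the barrier of 21.7 kcal/mol in electronic energy above the separated molecules at B3LYP-D3(BJ)/def2-SVP in the gas phase. Where does the step end? The path finishes with a -47.2 kcal/mol reaction energy between the minima at the two ends of the path, in electronic energy at ωB97M-V/def2-TZVP//B3LYP-D3(BJ)/def2-SVP in the gas phase.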